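Bonds to make and break, read from `C[S:7][O:1][CH2:9][C:8]#[C:4]c1ccccc1Cl>>C[S@@:7](=[O:1])[C:4](c1ccccc1Cl)=[C:8]=[CH2:9]`: C4-S7 forms and C9-O1 breaks. The step drawn here, read from left to right, is a [2,3]-sigmatropic rearrangement of a propargylic sulfenate to an allenyl sulfoxide.

The reactant, `C[S:7][O:1][CH2:9][C:8]#[C:4]c1ccccc1Cl`, holds the reacting atoms in one open chain, linked in the line S7, O1, C9, C8, C4. S7 is a divalent sulfur: it carries a methyl group and a single bond to O1. O1 joins it to C9, a methylene carbon with two hydrogens. C9 is attached to C8, and C8 and C4 are the two carbons of the triple bond. C4 bears a benzene ring, and that ring has a chlorine on the carbon next to the point of attachment. The methyl group on S7 and the chlorinated ring on C4 keep their own bonds as drawn on both sides of the arrow.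

The new bond C4-S7 joins the two ends of that chain, and C9-O1 is lost. Three further bonds change in order: C8-C9 rises to a double bond, C4-C8 drops from triple to a double bond, and O1-S7 rises to a double bond. At the saddle point the reacting atoms form a ring of five atoms.

The product, `[CH2:9]=[C:8]=[C:4](c1ccccc1Cl)[S@@:7](C)=[O:1]`, is an allene: C8 stands between two double bonds, C9 is a terminal methylene carbon, and C4 bears the chlorinated ring and the sulfur. S7 now bears the methyl group, the doubly bonded O1 and C4, and the structure is drawn with a defined configuration at this sulfur.

In this class one molecule passes through the saddle point; level, geometries and harmonic frequencies: B3LYP-D3(BJ)/def2-SVP, gas phase; both barriers count from the reactant at its lowest located minimum. The energy that vibrations keep at absolute zero, the zero-point energy, differs between starting point and saddle point: that difference is added. The barrier goes from 22.7 kcal/mol in electronic energy to 20.7 kcal/mol with zero-point energy: by -2.0 kcal/mol. Over 66 counted reactions of the class: a median of -1.5 kcal/mol, -1.8 kcal/mol to -1.3 kcal/mol for four in five. For a further reaction of the class: its electronic barrier less 1.5 kcal/mol, margin 0.3 kcal/mol: enough in at least four of five counted reactions. What the median correction gives here, 21.2 kcal/mol, misses the computed 20.7 kcal/mol by 0.5 kcal/mol: outside the margin.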